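`[CoH:5]<-1(<-[CH:4](=[CH2:2]1)Cn1cc(c2ccccc21)-c1c(nc2c(cccc2)n1)Cl)(<-[C-]#[O+])(<-[P:3](c1ccccc1)(C)C)<-[C-]#[O+]`

You asked what really happens to this cobalt complex, and the answer starts with what stays put. On both sides the long tail on C4 is untouched: a methylene leads to the nitrogen of an indole, and that indole carries a chloroquinoxaline on its pyrrole ring. Here is the step, from start to end: `[CoH:5]<-1(<-[CH:4](=[CH2:2]1)Cn1cc(c2ccccc21)-c1c(nc2c(cccc2)n1)Cl)(<-[C-]#[O+])(<-[P:3](c1ccccc1)(C)C)<-[C-]#[O+]>>[Co:5](<-[C-]#[O+])(<-[P:3](C)(c1ccccc1)C)([C@@H:4]([CH3:2])Cn1c2ccccc2c(c1)-c1c(nc2ccccc2n1)Cl)<-[C-]#[O+]`. The step is a hydride shift from cobalt to the end carbon of a bound alkene. In the starting complex Co5 bears dimethylphenylphosphine and two carbon monoxide ligands, and the side-on alkene C4-C2 and H5 complete its set of partners. The source of both energies and geometries is a neural network potential named OrbMol v2; OrbMol v2 was fitted to ωB97M-V/def2-TZVPD, and a small network taught at this level on similar steps corrected both geometries and energies.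

Now look at the atoms that move, H5 and the alkene carbon that receives it. C2-H5 forms, and Co5-H5 and Co5-C2 pass into an agostic contact. This is one step of the cycle, from a complex taken as already formed.

The drawing leaves several questions open, so let us ask them in turn. Does Co5 let go of H5 and C2 once the hydrogen has moved? It is not drawn, but at the end H5 and C2 are still held by Co5, an agostic contact. Where does the phosphine stand on the metal, relative to the moving hydrogen? On Co5, P3 starts beside H5, and at the end it still stands beside H5. How does the alkene sit against the bond that H5 is leaving? The alkene starts turned across the bond from Co5 to H5 and has not fully lined up at the saddle point. Were other arrangements around the metal tried, or another site on the molecule? Forms with the ligands rearranged were not computed, and no other reactive group of the molecule was examined. What spin state was used? All three points were computed with paired spins, as a singlet.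

With those answered, follow the shape along the path, starting from the metal and the hydrogen. Co5-H5 moves from 1.46 Å at the outset to 1.48 Å at the top and to 1.77 Å at the finish. At the top Co5-C2 is 2.06 Å; it is 2.03 Å at the outset and 2.21 Å at the finish. Co5-C4 is 2.02 Å at the top and 1.95 Å at the finish. Then turn to the carbon side, where the new bond appears. C2-H5 runs from 1.63 Å at the top to 1.16 Å at the finish. C4-C2 is 1.41 Å at the outset, 1.42 Å at the top and 1.50 Å at the finish. The geometry of the moving hydrogen at the transition state comes last. At the top the angle C4-Co5-H5 comes to 83°, and the angle Co5-H5-C2 measures 83° at the top.

Finally, we come to the energies. Barriers are counted from the starting form, as gas-phase electronic energy. The path runs through a saddle point 11.6 kcal/mol above the start. A single starting conformer lies behind the barrier. End minus start is 0.2 kcal/mol, too little to call one the lower. Zero-point energy is not part of the electronic energies, while a hydrogen moves in this step. Which carbon ends on cobalt was set by the drawing and not found by the calculation.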